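Take the bonds in `c1cc(OC)ccc1/[NH+:8]=[CH:3]/c1c(-c2ccccc2)scc1.C[c:1]1[nH:4]cc[cH:7]1.c1c(OP(=O)(Oc2ccccc2)[O-])cccc1>>c1(-c2ccccc2)sccc1[C@H:3]([NH:8]c1ccc(cc1)OC)[C@@H:7]1C=C[NH+:4]=[C:1]1C.c1c(cccc1)OP([O-])(=O)Oc1ccccc1`: C3-C7 forms, and no bond is drawn as breaking.

The change drawn is an addition of an indole or pyrrole to an iminium ion, with a phosphate beside both.

What else has to change for that new bond to exist? N8-C3 falls to a single bond. C7-C1 becomes a single bond, and C1-N4 rises to a double bond. The plus sign stands on N8 in the reactants and on N4 in the product.

Which groups sit on these atoms? C3 bears one hydrogen and a thiophene ring, whose neighbouring ring carbon carries a phenyl group. N8 bears one hydrogen and a para-methoxyphenyl group. C7 is a ring carbon with one hydrogen on both sides of the equation, C1 next to it carries the methyl group, and N4 bears a hydrogen. The diphenyl phosphate appears unchanged on both sides, with no drawn bond to either partner.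

How far apart are C3 and C7 at the saddle? The computed structure shows C3-C7 measuring 1.86 Å at the saddle, against C3-C7 at 1.61 Å at the path's product end.

How much bond character do the four named bonds carry at the saddle point? The Wiberg bond orders stem from GFN2-xTB. The saddle point carries a bond order of 0.54 for C3-C7 at the transition state and a bond order of 1.24 for N8-C3. Inside the pyrrole ring it carries a bond order of 1.17 for C7-C1 and a bond order of 1.47 for C1-N4.

How large is the barrier? Barriers count from the starting minimum, in gas-phase electronic energy, where nothing else is named; in that minimum the molecules lie together as one complex. OrbMol v2 (a neural network potential) gave energies and geometries. The step comes with a 15.1 kcal/mol barrier. A single starting conformer stands behind the barrier.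

Where does the step finish? The computation gives a reaction energy of 12.7 kcal/mol from the first minimum to the last, the products lying together as an ion pair. The potential imitates ωB97M-V in def2-TZVPD. To match DFT on steps of this kind, the energy of the saddle point was raised by four tenths of a kcal/mol.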